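In `O=C/[CH:1]=[CH:2]/[CH2:9][O:5][C:7]#[N:6]>>O=C[C@@H:1]([N:6]=[C:7]=[O:5])[CH:2]=[CH2:9]` the aldehyde group sits on C1, C2 is the next carbon along the chain, and C9 is a methylene carrying O5. That oxygen holds the cyano group, with C7 bonded to N6. On the right-hand side N6 stands on C1, the aldehyde group has stayed where it was, and C2 and C9 end the chain as a vinyl group. The N6-C1 bond forms and O5-C9 breaks. C2-C1 drops to a single bond, C9-C2 rises to a double bond, and C7-O5 rises to a double bond. The step drawn here, read from left to right, is a [3,3]-sigmatropic rearrangement of an allylic cyanate or thiocyanate to an isocyanate or isothiocyanate. The reacting atoms form a ring of six atoms at the transition state, and the aldehyde carbonyl group is s-cis to the reacting C2-C1 double bond.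

From the structures one would expect the isocyanate, with its two cumulated double bonds, to be more stable than the cyanate with its carbon-oxygen single bond and carbon-nitrogen triple bond. The forecaster reasoned that this pull would be partly offset by the lost conjugation between the aldehyde group and the double bond. The forecaster judged that the step should release less energy than a plain allyl cyanate would. The forecaster argued that the aldehyde group should slightly disfavour bond formation at C1. It thought that the s-cis arrangement would add to the barrier through eclipsing and poorer orbital alignment.

Now to the calculation. Energies are given in electronic energy at ωB97M-V/def2-TZVP//B3LYP-D3(BJ)/def2-SVP in the gas phase and a barrier is counted from the reactant at its lowest located minimum, unless something else is named. The saddle point stands at a 20.6 kcal/mol barrier in electronic energy above the reactant at its lowest located minimum at ωB97M-V/def2-TZVP//B3LYP-D3(BJ)/def2-SVP in the gas phase. The blind forecast of 27.0 kcal/mol for the barrier in electronic energy above the reactant at its lowest located minimum at ωB97M-V/def2-TZVP//B3LYP-D3(BJ)/def2-SVP in the gas phase was 6.4 kcal/mol too high. Move the zero to the path's own starting point and the same saddle point shows a 19.4 kcal/mol barrier in electronic energy above the minimum at the reactant end of the path at ωB97M-V/def2-TZVP//B3LYP-D3(BJ)/def2-SVP in the gas phase.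

A chemist can also ask what other levels make of the same structures. With the saddle point and the minima on both sides kept as optimised at B3LYP-D3(BJ)/def2-SVP, the barrier in electronic energy above the reactant at its lowest located minimum in the gas phase comes to 15.7 kcal/mol at B3LYP-D3(BJ)/def2-SVP, 23.0 kcal/mol at M06-2X/6-311+G(d,p), 23.6 kcal/mol at M06-2X/6-31G(d), 22.3 kcal/mol at ωB97X-D/def2-SVP and 20.6 kcal/mol at ωB97M-V/def2-TZVP. Measured against the level that produced the geometries, from B3LYP-D3(BJ)/def2-SVP to M06-2X/6-311+G(d,p)//B3LYP-D3(BJ)/def2-SVP the barrier, counted from the reactant at its lowest located minimum, rises by 7.3 kcal/mol; both barriers are in electronic energy in the gas phase. Next in line, from B3LYP-D3(BJ)/def2-SVP to M06-2X/6-31G(d)//B3LYP-D3(BJ)/def2-SVP the barrier, counted from the reactant at its lowest located minimum, rises by 7.9 kcal/mol; both barriers are in electronic energy in the gas phase. Last, from B3LYP-D3(BJ)/def2-SVP to ωB97X-D/def2-SVP//B3LYP-D3(BJ)/def2-SVP the barrier, counted from the reactant at its lowest located minimum, rises by 6.6 kcal/mol; both barriers are in electronic energy in the gas phase.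

The step leads to a reaction energy that comes to -26.2 kcal/mol in electronic energy between the reactant and the product, each at its lowest located minimum at ωB97M-V/def2-TZVP//B3LYP-D3(BJ)/def2-SVP in the gas phase. The blind forecast of -23.0 kcal/mol for the reaction energy in electronic energy between the reactant and the product, each at its lowest located minimum at ωB97M-V/def2-TZVP//B3LYP-D3(BJ)/def2-SVP in the gas phase was 3.2 kcal/mol too high. The path itself shows a reaction energy that comes to -24.9 kcal/mol in electronic energy between the minima at the two ends of the path at ωB97M-V/def2-TZVP//B3LYP-D3(BJ)/def2-SVP in the gas phase. The same path also carries a reaction energy that comes to -27.6 kcal/mol in electronic energy between the minima at the two ends of the path at B3LYP-D3(BJ)/def2-SVP in the gas phase.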